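An amino group sits on one reacting carbonyl carbon, an alkene carbon sits on the other, and a peroxide link joins the two in `C=[C:8](C)[C:7](=O)OO[C:1](N)=[O:4]>>C=[C:8](C)[C:1]1(N)OO[C:7](=O)[O:4]1`. Sorted by what happens to the bonds, this step stands with steps that start from one molecule, from two public data sets, recomputed at one level, in which likewise a carbon-carbon bond forms, a carbon-oxygen bond forms, a carbon-carbon bond breaks and a carbon-oxygen double bond becomes a single bond. The class takes in which changing bonds share an atom and leaves out all else in a structure; in size the members go up to 10 non-hydrogen atoms.

What is the reactant, atom by atom? It is an open chain. C1 carries the amino group, a double bond to O4 and one oxygen of the peroxide link. The other oxygen of that link sits on C7, which also carries a carbonyl oxygen of its own and C8. C8 is the inner carbon of an alkene: it holds a methyl group and a double bond to a terminal methylene.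

Which bonds change, and between which atoms? C7-C8 breaks and C1-C8 forms. In the same step C7-O4 forms and C1-O4 drops to a single bond. These changes run round C1, C8, C7 and O4, and at the saddle point these reacting atoms form a ring of four atoms.

What is new in the product? A five-membered ring closes, made of C1, O4, C7 and the two peroxide oxygens. C1 now has four single bonds: to the amino group, to C8, to O4 and to a peroxide oxygen. C7 holds its carbonyl oxygen, O4 and the other peroxide oxygen. O4 bridges C1 and C7, and C8 bears C1 in the place of C7.

Measured from the minimum at the reactant end of the path, the two barriers share one level, B3LYP-D3(BJ)/def2-SVP in the gas phase, which also gave geometries and harmonic frequencies; in this class one molecule passes through the saddle point. At absolute zero the vibrations still hold energy, the zero-point energy; its change up to the saddle point corrects the electronic barrier. In electronic energy the barrier is 77.4 kcal/mol, with zero-point energy 76.5 kcal/mol: this step's correction comes to -0.9 kcal/mol. 118 of this class's steps give a median correction of -2.3 kcal/mol; their middle four fifths span -3.8 kcal/mol to -1.5 kcal/mol; the step told here lies over that range. With 2.3 kcal/mol taken off, the electronic barrier met the barrier with zero-point energy within 1.5 kcal/mol in at least four of five counted steps; the same serves for a further step of the class. Checked on this step itself: 75.1 kcal/mol from the rule, 76.5 kcal/mol from the calculation, a distance of 1.4 kcal/mol, inside the margin; the margin is the greater distance from the median to an end of the range, so a step past the end nearer the median may still fall inside it.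

How often such an estimate holds was counted on some computed cases of the class; for further cases it may hold less often.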